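How high is the barrier when nitrous oxide adds across this alkene, and what can I carry from it to a further step of the same class?

Start with the drawing: `[N-:8]=[N+:2]=[O:9].CCC/[CH:1]=[CH:6]\C>>CCC[C@H:1]1[N:8]=[N:2][O:9][C@H:6]1C`.

The step drawn here, read from left to right, is a 1,3-dipolar cycloaddition of nitrous oxide to an alkene.

On the alkene, C1 carries a propyl group and C6 a methyl group. Each of these two carbons also bears one hydrogen, and the propyl and methyl groups are drawn cis across the C6-C1 double bond. The nitrous oxide is an unbranched chain of three atoms with no substituent: terminal N8 carries the formal negative charge, central N2 carries the formal positive charge, and O9 stands at the other end, doubly bonded to N2. Both ends of this chain react. Two bonds form: O9-C6 and N8-C1. O9-N2 drops to a single bond, and C6-C1 drops to a single bond. New in the uncharged product is a ring closed through these two bonds, where C1 now bears N8 and C6 now bears O9.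

In this class two molecules meet at the saddle point; its barriers here are measured from the separated molecules, at B3LYP-D3(BJ)/def2-SVP, on that level's own geometries and harmonic frequencies, each gas ideal at 1 atm, 298.15 K. The Gibbs free energy of activation is the electronic barrier plus the changes in zero-point energy and thermal enthalpy, plus the entropy term, which is minus the temperature times the change in entropy. The electronic barrier of this step, 22.7 kcal/mol, becomes 34.9 kcal/mol in free energy: the correction amounts to +12.2 kcal/mol. By itself the entropy term is +12.0 kcal/mol: two molecules that moved freely are one unit at the saddle point, and that motion is now vibration. 284 steps of the class are counted: their median correction is +12.1 kcal/mol, and four of five run from +11.7 kcal/mol to +12.7 kcal/mol; this step's correction lies inside that range. With 12.1 kcal/mol added, the electronic barrier met the barrier in free energy within 0.6 kcal/mol in at least four of five counted steps; the same serves for a further step of the class. For this step the sum is 34.8 kcal/mol, the computed barrier 34.9 kcal/mol: a gap of 0.1 kcal/mol, inside the margin.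

How often such an estimate holds was counted on some computed cases of the class; for further cases it may hold less often.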